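Look at what you are given: `C=C/[CH:1]=[C:8](Oc1ccccc1)\[CH:6]=[CH:9]/[CH3:7]>>C=C[CH2:1]/[C:8](Oc1ccccc1)=[CH:6]\[CH:9]=[CH2:7]`. What sits on the reacting atoms? C8 carries the phenoxy group, joined through its oxygen, and its double-bond partner C1 carries a vinyl group. Along the other arm, C6 is double-bonded to C9, and C9 bears C7, a methyl group at the end of the chain. One of the hydrogens of that methyl group is H7.

Now compare the two sides. Which hydrogen has changed its place? H7 is on C7 at the left and on C1 at the right. The H7-C7 bond breaks and the H7-C1 bond forms. Meanwhile the carbon skeleton reorganises its double bonds: C8-C1 drops to a single bond, C6-C8 rises to a double bond, C9-C6 drops to a single bond, and C7-C9 rises to a double bond. The phenoxy group stays on C8 throughout.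

As drawn, from left to right, this step is a [1,5]-sigmatropic hydrogen shift.

The saddle point and the minima on both sides were optimised at B3LYP-D3(BJ)/def2-SVP, and every other level here is a single point on those geometries. What is open, then? How high is the barrier at the geometry's own level? What does going to each other level do to that number? And what size has the reaction energy at each of them?

You need the convention in place before any energy: barriers are counted from the reactant at its lowest located minimum; unless something else is named they are given in electronic energy, in the gas phase, at B3LYP-D3(BJ)/def2-SVP.

Take the shifts before the barriers. Start with the sibling of the geometry's own level.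

In electronic energy in the gas phase, the change from B3LYP-D3(BJ)/def2-SVP to B3LYP/def2-SVP//B3LYP-D3(BJ)/def2-SVP raises the barrier, counted from the reactant at its lowest located minimum, by 3.3 kcal/mol.

Then comes a second functional, one basis set after the other.

In electronic energy in the gas phase, the change from B3LYP-D3(BJ)/def2-SVP to M06-2X/6-311+G(d,p)//B3LYP-D3(BJ)/def2-SVP raises the barrier, counted from the reactant at its lowest located minimum, by 1.3 kcal/mol. In electronic energy in the gas phase, the change from B3LYP-D3(BJ)/def2-SVP to M06-2X/6-31G(d)//B3LYP-D3(BJ)/def2-SVP raises the barrier, counted from the reactant at its lowest located minimum, by 1.4 kcal/mol.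

A third functional comes next, again with two basis sets.

In electronic energy in the gas phase, the change from B3LYP-D3(BJ)/def2-SVP to ωB97X-D/def2-SVP//B3LYP-D3(BJ)/def2-SVP moves the barrier, counted from the reactant at its lowest located minimum, by 0.5 kcal/mol, which counts as about the same. In electronic energy in the gas phase, the change from B3LYP-D3(BJ)/def2-SVP to ωB97X-D/def2-TZVP//B3LYP-D3(BJ)/def2-SVP raises the barrier, counted from the reactant at its lowest located minimum, by 1.6 kcal/mol.

And what do the barriers themselves come to? With the saddle point and the minima on both sides kept as optimised at B3LYP-D3(BJ)/def2-SVP, the barrier in electronic energy above the reactant at its lowest located minimum in the gas phase comes to 37.3 kcal/mol at B3LYP-D3(BJ)/def2-SVP, 40.6 kcal/mol at B3LYP/def2-SVP, 38.6 kcal/mol at M06-2X/6-311+G(d,p), 38.7 kcal/mol at M06-2X/6-31G(d), 37.8 kcal/mol at ωB97X-D/def2-SVP and 38.9 kcal/mol at ωB97X-D/def2-TZVP.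

Now the reaction energies, in the same order, with the geometry's own level at the head. You begin with a reaction energy of 4.9 kcal/mol in electronic energy between the separate, relaxed molecules of the two sides at B3LYP-D3(BJ)/def2-SVP in the gas phase, and its sibling shows a reaction energy of 4.9 kcal/mol in electronic energy between the separate, relaxed molecules of the two sides at B3LYP/def2-SVP//B3LYP-D3(BJ)/def2-SVP in the gas phase. The second functional brings a reaction energy of 2.1 kcal/mol in electronic energy between the separate, relaxed molecules of the two sides at M06-2X/6-311+G(d,p)//B3LYP-D3(BJ)/def2-SVP in the gas phase and a reaction energy of 3.3 kcal/mol in electronic energy between the separate, relaxed molecules of the two sides at M06-2X/6-31G(d)//B3LYP-D3(BJ)/def2-SVP in the gas phase. The third gives a reaction energy of 3.1 kcal/mol in electronic energy between the separate, relaxed molecules of the two sides at ωB97X-D/def2-SVP//B3LYP-D3(BJ)/def2-SVP in the gas phase and a reaction energy of 2.1 kcal/mol in electronic energy between the separate, relaxed molecules of the two sides at ωB97X-D/def2-TZVP//B3LYP-D3(BJ)/def2-SVP in the gas phase.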